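Look at the step as drawn, `CO[C:6]([O:9][C@@H:1](c1ccncc1)[CH:8]=[CH2:5])=[CH2:2]>>CO[C:6](=[O:9])[CH2:2][CH2:5]/[CH:8]=[CH:1]\c1ccncc1`, and begin with the groups on the reacting atoms. What sits on C1? A pyridine ring and one hydrogen, and C1 also holds O9 and the vinyl carbon C8. What sits on C6? A methoxy group, O9, and the methylene end C2 through a double bond. C8 is doubly bonded to the other methylene end, C5. So you have two methylene ends, C2 and C5, and the chain between them runs through C6, O9, C1 and C8.

Now read across to the right-hand side. The new bond C2-C5 forms, and O9-C1 breaks. C6-O9 rises to a double bond, and C1-C8 rises to a double bond. C2-C6 drops to a single bond, and C8-C5 drops to a single bond. The methoxy group stays on C6 and the pyridine ring stays on C1.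

The step drawn here, read from left to right, is a Claisen-type [3,3]-sigmatropic rearrangement of an allyl vinyl or allyl aryl ether, sulfide or amine.

The saddle point and the minima on both sides were optimised at B3LYP-D3(BJ)/def2-SVP in the gas phase. At the saddle point the reacting atoms form a ring of six atoms, in a chair. Every other level you meet here is a single point on those geometries. How high is the barrier at each level? How far does the number differ from level to level? And what does the reaction energy come to at each? You get the differences before the values.

One convention comes ahead of them: unless something else is named, an energy here is an electronic energy at B3LYP-D3(BJ)/def2-SVP in the gas phase and a barrier is counted from the reactant at its lowest located minimum.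

Begin with the same basis set: from B3LYP-D3(BJ)/def2-SVP to B3LYP/def2-SVP//B3LYP-D3(BJ)/def2-SVP the barrier, counted from the reactant at its lowest located minimum, rises by 3.8 kcal/mol; both barriers are in electronic energy in the gas phase. Next, a change of basis set alone: from B3LYP-D3(BJ)/def2-SVP to B3LYP-D3(BJ)/def2-TZVP//B3LYP-D3(BJ)/def2-SVP the barrier, counted from the reactant at its lowest located minimum, moves by 0.9 kcal/mol: the two values count as about the same; both barriers are in electronic energy in the gas phase. Now a new functional and a new basis set at once: from B3LYP-D3(BJ)/def2-SVP to M06-2X/6-311+G(d,p)//B3LYP-D3(BJ)/def2-SVP the barrier, counted from the reactant at its lowest located minimum, rises by 6.2 kcal/mol; both barriers are in electronic energy in the gas phase. Two levels remain for you. Take this one: from B3LYP-D3(BJ)/def2-SVP to ωB97M-V/def2-TZVP//B3LYP-D3(BJ)/def2-SVP the barrier, counted from the reactant at its lowest located minimum, rises by 6.6 kcal/mol; both barriers are in electronic energy in the gas phase. And the last of them: from B3LYP-D3(BJ)/def2-SVP to ωB97X-D/def2-SVP//B3LYP-D3(BJ)/def2-SVP the barrier, counted from the reactant at its lowest located minimum, rises by 6.8 kcal/mol; both barriers are in electronic energy in the gas phase.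

And the barriers themselves? In the calculation, the barrier in electronic energy above the reactant at its lowest located minimum in the gas phase, always with the saddle point and the minima on both sides as optimised at B3LYP-D3(BJ)/def2-SVP, comes to 20.0 kcal/mol at B3LYP-D3(BJ)/def2-SVP, 23.8 kcal/mol at B3LYP/def2-SVP, 19.1 kcal/mol at B3LYP-D3(BJ)/def2-TZVP, 26.2 kcal/mol at M06-2X/6-311+G(d,p), 26.6 kcal/mol at ωB97M-V/def2-TZVP and 26.8 kcal/mol at ωB97X-D/def2-SVP.

Now the reaction energies, level by level, in the same order. You begin with a reaction energy that comes to -38.2 kcal/mol between the reactant and the product, each at its lowest located minimum, in electronic energy at B3LYP-D3(BJ)/def2-SVP in the gas phase. Next comes a reaction energy that comes to -39.4 kcal/mol between the reactant and the product, each at its lowest located minimum, in electronic energy at B3LYP/def2-SVP//B3LYP-D3(BJ)/def2-SVP in the gas phase. Then you have a reaction energy that comes to -37.9 kcal/mol between the reactant and the product, each at its lowest located minimum, in electronic energy at B3LYP-D3(BJ)/def2-TZVP//B3LYP-D3(BJ)/def2-SVP in the gas phase. After that stands a reaction energy that comes to -36.2 kcal/mol between the reactant and the product, each at its lowest located minimum, in electronic energy at M06-2X/6-311+G(d,p)//B3LYP-D3(BJ)/def2-SVP in the gas phase. The step then carries a reaction energy that comes to -36.8 kcal/mol between the reactant and the product, each at its lowest located minimum, in electronic energy at ωB97M-V/def2-TZVP//B3LYP-D3(BJ)/def2-SVP in the gas phase. The list closes with a reaction energy that comes to -39.7 kcal/mol between the reactant and the product, each at its lowest located minimum, in electronic energy at ωB97X-D/def2-SVP//B3LYP-D3(BJ)/def2-SVP in the gas phase.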